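I start with what is drawn. The diazo compound `CC(=O)[CH:9]=[N+:7]=[N-:3]` carries an acetyl group on C9, and C9 is tied to N7, which is tied to the terminal N3. The alkene `CN(C)[CH:2]=[CH2:1]` carries a dimethylamino group on C2, and C1 is a plain methylene end. C9-C2 forms. N3-C1 forms. That closes the ring of `CC(=O)[C@@H:9]1[N:7]=[N:3][CH2:1][C@H:2]1N(C)C`, and the reacting atoms make a ring of five atoms at the saddle point, with the acetyl carbonyl group s-trans to the C9-N7 double bond.

How high, from the structures alone? The forecaster reasoned that the acetyl group makes the dipole an acceptor and that the amino group makes the alkene a donor. It reasoned that this pairing is the favourable one, so the barrier should lie under that of an unactivated cycloaddition. For the reaction energy, the forecaster argued that two pi bonds are traded for two sigma bonds, which should release energy. It expected the loss of conjugation in both partners and the small ring to temper that release.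

Now I need an energy, and a convention with it: unless something else is named, an energy here is an electronic energy at ωB97M-V/def2-TZVP on geometries from B3LYP-D3(BJ)/def2-SVP in the gas phase, and a barrier is counted from the separated molecules. For this saddle point the calculation finds a barrier in electronic energy above the separated molecules at ωB97M-V/def2-TZVP//B3LYP-D3(BJ)/def2-SVP in the gas phase that comes to 21.3 kcal/mol. On the height, the blind forecast of 12.0 kcal/mol for the barrier in electronic energy above the separated molecules at ωB97M-V/def2-TZVP//B3LYP-D3(BJ)/def2-SVP in the gas phase lies 9.3 kcal/mol under the calculated value. The product side comes out as a -27.0 kcal/mol reaction energy in electronic energy between the separate, relaxed molecules of the two sides at ωB97M-V/def2-TZVP//B3LYP-D3(BJ)/def2-SVP in the gas phase. The blind forecast of -30.0 kcal/mol for the reaction energy in electronic energy between the separate, relaxed molecules of the two sides at ωB97M-V/def2-TZVP//B3LYP-D3(BJ)/def2-SVP in the gas phase lies 3.0 kcal/mol under the calculated value.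

I walk through the kinds of energy next. With zero-point energy I get a barrier in electronic energy with zero-point energy above the separated molecules at ωB97M-V/def2-TZVP//B3LYP-D3(BJ)/def2-SVP in the gas phase that comes to 22.5 kcal/mol. The enthalpy version is a barrier in enthalpy above the separated molecules at ωB97M-V/def2-TZVP//B3LYP-D3(BJ)/def2-SVP in the gas phase that comes to 22.0 kcal/mol. Free energy is the next stop, with a barrier in free energy (harmonic, 1 atm) above the separated molecules at ωB97M-V/def2-TZVP//B3LYP-D3(BJ)/def2-SVP in the gas phase that comes to 34.9 kcal/mol. Then the soft vibrations. After Grimme, each vibration's entropy lies between that of a harmonic oscillator and that of a free rotor, closer to the rotor the softer the vibration, while zero-point energy and enthalpy stay harmonic. Treated this way, the same saddle point has a barrier in free energy (low modes after Grimme, 1 atm) above the separated molecules at ωB97M-V/def2-TZVP//B3LYP-D3(BJ)/def2-SVP in the gas phase that comes to 35.8 kcal/mol. At the other standard state it has a barrier in free energy (low modes after Grimme, 1 M) above the separated molecules at ωB97M-V/def2-TZVP//B3LYP-D3(BJ)/def2-SVP in the gas phase that comes to 33.9 kcal/mol.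

Same geometries, other levels: the barrier in electronic energy above the separated molecules in the gas phase, always with the saddle point and the minima on both sides as optimised at B3LYP-D3(BJ)/def2-SVP, comes to 16.1 kcal/mol at B3LYP-D3(BJ)/def2-SVP, 22.3 kcal/mol at B3LYP/6-31G(d), 13.2 kcal/mol at B3LYP-D3(BJ)/6-31G(d), 20.1 kcal/mol at ωB97X-D/6-311+G(d,p) and 21.3 kcal/mol at ωB97M-V/def2-TZVP. Against the geometry's own level, in electronic energy in the gas phase, the change from B3LYP-D3(BJ)/def2-SVP to B3LYP/6-31G(d)//B3LYP-D3(BJ)/def2-SVP raises the barrier, counted from the separated molecules, by 6.1 kcal/mol. Also, in electronic energy in the gas phase, the change from B3LYP-D3(BJ)/def2-SVP to B3LYP-D3(BJ)/6-31G(d)//B3LYP-D3(BJ)/def2-SVP lowers the barrier, counted from the separated molecules, by 2.9 kcal/mol. And in electronic energy in the gas phase, the change from B3LYP-D3(BJ)/def2-SVP to ωB97X-D/6-311+G(d,p)//B3LYP-D3(BJ)/def2-SVP raises the barrier, counted from the separated molecules, by 4.0 kcal/mol.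

The media remain. For acetonitrile, going from the gas phase to the SMD (solvation model based on density) continuum model of acetonitrile at B3LYP-D3(BJ)/def2-SVP, in electronic energy, moves the barrier, counted from the separated molecules, by 1.0 kcal/mol, which counts as about the same. For toluene, going from the gas phase to the SMD (solvation model based on density) continuum model of toluene at B3LYP-D3(BJ)/def2-SVP, in electronic energy, moves the barrier, counted from the separated molecules, by 0.9 kcal/mol, which counts as about the same.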